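I start with the drawing: `c1ccc(-c2cc[n:1][c:5]([N:4]=[N+:2]=[N-:7])c2)cc1>>c1ccc(-c2cc[n:1]3[n:7][n:2][n:4][c:5]3c2)cc1`. The starting molecule has a six-membered aromatic ring with one nitrogen. N1 is that nitrogen, and C5 is its ring neighbour. N1 carries no substituent. C5 carries a chain of three nitrogens, with N4 on C5, then N2, then N7. N2 bears a formal plus charge and N7 a formal minus charge. A phenyl group sits on the ring carbon opposite N1.

Now the right side. N7 is bonded to N1 there. So the chain bends back onto the ring. The product has a new five-membered ring, fused to the old one. Its atoms are N1, N7, N2, N4 and C5. N1-N7 forms. The phenyl group stays where it was.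

As drawn, from left to right, this step is an azide-tetrazole ring closure.

So I have one saddle point to think about. How high is it? Which energy do I mean, and counted from where? Does the number move when I change the level? Does it move when I change the medium? And where does the step end?

I fix the convention before I quote anything. Barriers are counted from the reactant at its lowest located minimum; unless something else is named they are given in electronic energy, in the gas phase, at ωB97M-V/def2-TZVP//B3LYP-D3(BJ)/def2-SVP. On that footing, the calculation finds a barrier of 20.1 kcal/mol in electronic energy above the reactant at its lowest located minimum at ωB97M-V/def2-TZVP//B3LYP-D3(BJ)/def2-SVP in the gas phase.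

I keep the structures and change the level alone. On the geometries optimised at B3LYP-D3(BJ)/def2-SVP, the saddle point's and those of the minima on both sides, the barrier in electronic energy above the reactant at its lowest located minimum in the gas phase comes to 20.5 kcal/mol at B3LYP-D3(BJ)/def2-SVP, 20.8 kcal/mol at PBE0-D3(BJ)/def2-SVP, 20.0 kcal/mol at PBE0-D3(BJ)/def2-TZVP, 21.0 kcal/mol at ωB97X-D/6-311+G(d,p) and 20.1 kcal/mol at ωB97M-V/def2-TZVP.

Now I hold each level against the one that made the geometries. First, going from B3LYP-D3(BJ)/def2-SVP to PBE0-D3(BJ)/def2-SVP//B3LYP-D3(BJ)/def2-SVP, in electronic energy in the gas phase, moves the barrier, counted from the reactant at its lowest located minimum, by 0.2 kcal/mol, which counts as about the same. Next, going from B3LYP-D3(BJ)/def2-SVP to PBE0-D3(BJ)/def2-TZVP//B3LYP-D3(BJ)/def2-SVP, in electronic energy in the gas phase, moves the barrier, counted from the reactant at its lowest located minimum, by 0.5 kcal/mol, which counts as about the same. Then, going from B3LYP-D3(BJ)/def2-SVP to ωB97X-D/6-311+G(d,p)//B3LYP-D3(BJ)/def2-SVP, in electronic energy in the gas phase, moves the barrier, counted from the reactant at its lowest located minimum, by 0.4 kcal/mol, which counts as about the same.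

The medium comes last. I stay with the level of the geometries and change the surroundings. There are two solvents, each with two continuum models. I take the first solvent. Going from the gas phase to a conductor-like polarizable continuum model of acetonitrile at B3LYP-D3(BJ)/def2-SVP, in electronic energy, lowers the barrier, counted from the reactant at its lowest located minimum, by 1.4 kcal/mol. With its second model, going from the gas phase to the SMD (solvation model based on density) continuum model of acetonitrile at B3LYP-D3(BJ)/def2-SVP, in electronic energy, lowers the barrier, counted from the reactant at its lowest located minimum, by 2.2 kcal/mol. I move on to the other solvent. Going from the gas phase to a conductor-like polarizable continuum model of toluene at B3LYP-D3(BJ)/def2-SVP, in electronic energy, moves the barrier, counted from the reactant at its lowest located minimum, by 0.7 kcal/mol, which counts as about the same. With its second model, going from the gas phase to the SMD (solvation model based on density) continuum model of toluene at B3LYP-D3(BJ)/def2-SVP, in electronic energy, lowers the barrier, counted from the reactant at its lowest located minimum, by 1.4 kcal/mol.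

That leaves the far end of the path. I have two levels for it.

The step shows a 1.3 kcal/mol reaction energy in electronic energy between the minima at the two ends of the path at B3LYP-D3(BJ)/def2-SVP in the gas phase.

The step shows a -4.3 kcal/mol reaction energy in electronic energy between the minima at the two ends of the path at ωB97M-V/def2-TZVP//B3LYP-D3(BJ)/def2-SVP in the gas phase.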